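`O=[C:2]1[CH2:9]/[C:8](=C\c2ccncc2)[O:5]1`

What has to be made and broken among C2, O5, C8 and C9 in `O=[C:2]1[CH2:9]/[C:8](=C\c2ccncc2)[O:5]1>>O=[C:2]=[O:5].C(c1ccncc1)=[C:8]=[CH2:9]`? As drawn, from left to right, this step is a loss of carbon dioxide from a 4-alkylidene beta-lactone to an allene. On the left you have one molecule, `O=[C:2]1[CH2:9]/[C:8](=C\c2ccncc2)[O:5]1`, built around a four-membered ring. On the right you have two molecules: `O=[C:2]=[O:5]`, the carbon dioxide, and `[CH2:9]=[C:8]=Cc1ccncc1`, the allene. Which bonds are gone on the product side? C9-C2 breaks, and O5-C8 breaks. You can tell these two ring bonds apart at a glance: C9-C2 joins the methylene carbon to the carbonyl carbon, and O5-C8 joins the ring oxygen to the alkylidene carbon. And what is new on the product side? In the drawing, no atom finds a partner that it did not already have. C2-O5 rises to a double bond in `O=[C:2]=[O:5]`, and C9-C8 rises to a double bond in `[CH2:9]=[C:8]=Cc1ccncc1`. What sits at these atoms? C2 carries the carbonyl oxygen, which gives carbon dioxide its second oxygen. C9 carries two hydrogens, and you meet it again as the methylene end of the allene. C8 carries a double bond to a carbon outside the ring, and that carbon bears a pyridine ring, attached at the position opposite the ring nitrogen. In the allene, C8 is the central carbon.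

Energies, geometries and harmonic frequencies alike come from B3LYP-D3(BJ)/def2-SVP, gas phase; both reaction energies are differences between the separate, relaxed molecules of the two sides, product side less reactant side; the class is one in which one molecule becomes two; each species counts as an ideal gas at 1 atm, 298.15 K. For this step the calculation gives a reaction energy of 0.2 kcal/mol in electronic energy and of -13.8 kcal/mol in free energy: its correction is -14.0 kcal/mol. By itself the entropy term is -11.8 kcal/mol: each of the two products has translation and rotation of its own, where the one reactant had a single share; the rest of the correction, -2.2 kcal/mol, is zero-point energy and thermal enthalpy. Over all 8,144 computed steps in which one molecule becomes two, whatever their class, none larger than 24 non-hydrogen atoms, around a median of -15.1 kcal/mol, four in five of the corrections lie from -17.1 kcal/mol to -13.3 kcal/mol; where no class is known, take 15.1 kcal/mol off the electronic reaction energy and keep a margin of 2.0 kcal/mol. That margin comes from the steps counted, most of which lose a small molecule, and does not hold for every class: many steps that split a molecule take off about 18 kcal/mol. Set apart as this class, 60 counted steps show a median correction of -14.1 kcal/mol, with -14.3 kcal/mol to -13.6 kcal/mol for four in five; this step's own correction lies inside that range. To estimate the reaction energy in free energy of a further step of this class, take 14.1 kcal/mol off its electronic reaction energy and allow 0.5 kcal/mol, that range's farthest reach from its median; both margins are on the correction between the two kinds of energy, neither on the level's own error. The coarser rule, worked on this step, gives -14.9 kcal/mol where the calculation has -13.8 kcal/mol: 1.1 kcal/mol apart, inside the coarser rule's margin of 2.0 kcal/mol. With the class's median instead, 0.2 kcal/mol less 14.1 kcal/mol makes -13.9 kcal/mol, 0.1 kcal/mol away from the computed -13.8 kcal/mol, inside the class's margin of 0.5 kcal/mol; here the class's rule comes nearer.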